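You start with one molecule, and the groups around its reacting atoms can be read straight off the drawing: an isopropyl group on one oxygen and, next to that oxygen, a carbon with a methyl group and a hydroperoxide group: `C[CH:4](C)[O:6][C@@H:2](C)[O:8]O>>C[CH:2]=[O:6].C[CH:4](C)[O:8]O`. What changes in this step is this: a carbon-oxygen bond forms, two carbon-oxygen bonds break and a carbon-oxygen single bond becomes a double bond; the class of this step holds steps that start from one molecule, taken from two public data sets and computed anew, that share one pattern of such changes with it. Membership goes by the changing bonds and by which of them share an atom, not by what else the molecule bears; the largest member has 10 non-hydrogen atoms.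

What do you have in front of you? The reactant `C[CH:4](C)[O:6][C@@H:2](C)[O:8]O` is an open chain with two oxygens on C2: O6, the link from C2 to C4, and O8, the inner oxygen of the hydroperoxide group, with the hydroxyl oxygen beyond it. C2 also bears the methyl group and a hydrogen, and it is a stereocentre as drawn. C4 bears two methyl groups and a hydrogen. Formal charges appear nowhere, on either side of the arrow. Which bonds have to change? Take C4: C4-O6 breaks and C4-O8 forms. Take C2: C2-O8 breaks and C2-O6 rises to a double bond. What do you get? Two molecules: `C[CH:2]=[O:6]`, which is acetaldehyde, with O6 now bound to C2 alone, and `C[CH:4](C)[O:8]O`, isopropyl hydroperoxide, with the isopropyl group now on O8. Which atoms take part in the reacting core? At the saddle point C2, O6, C4 and O8 form a ring of four atoms.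

Both barriers count from the minimum at the reactant end of the path, at B3LYP-D3(BJ)/def2-SVP, with geometries and harmonic frequencies of that level, as an ideal gas at 298.15 K and 1 atm; in this class one molecule passes through the saddle point. To reach a free energy of activation the electronic barrier is corrected for zero-point energy, for thermal enthalpy and, through minus the temperature times its change, for entropy. -3.7 kcal/mol: that is the correction of this step, whose barrier is 63.9 kcal/mol in electronic energy and 60.2 kcal/mol in free energy. -0.3 kcal/mol is the entropy term by itself: translation and nearly all rotation of the single molecule carry through to the saddle point unchanged. 110 steps of the class are counted: their median correction is -2.1 kcal/mol, and four of five run from -3.4 kcal/mol to -0.9 kcal/mol; this step's correction lies under that range. With 2.1 kcal/mol taken off, the electronic barrier met the barrier in free energy within 1.3 kcal/mol in at least four of five counted steps; the same serves for a further step of the class. Tried on this step: 63.9 kcal/mol with 2.1 kcal/mol taken off comes to 61.8 kcal/mol; the calculation gives 60.2 kcal/mol: 1.6 kcal/mol off, outside the margin.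

How often such an estimate holds was counted on some computed cases of the class; for further cases it may hold less often.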